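Take nothing on trust; start from the drawing. The reaction as drawn is `O=CCC[C:8](CCC=O)=[O+:7][O-:2].[NH3:5]>>O=CCC[C:8](CCC=O)([O:7][OH:2])[NH2:5]`. C8 carries two identical chains, each of two methylene groups ending in an aldehyde group, and it is double-bonded to O7. O7 bears the formal positive charge and is joined to O2, which bears the formal negative charge. The partner is ammonia: N5 with three hydrogens, one of them named H5.

As drawn, from left to right, this step is an addition of an N-H bond across a carbonyl oxide.

Set the two sides against each other. Two bonds form, C8-N5 and O2-H5, one breaks, N5-H5, and C8-O7 drops to a single bond. H5 moves from N5 to O2. Both aldehyde groups stay as drawn on either side. O7 and O2 stay joined, and the formal charges on them are gone in the product as drawn.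

Energies and bond orders need terms of their own. The setting, unless another is named: electronic energy, B3LYP-D3(BJ)/def2-SVP, the gas phase, with a barrier measured from the complex of the two partners. Bond orders are Wiberg bond orders in the IAO basis. The path runs in one stage.

Where on that path does the transition state lie? The transition state comes at 17% of the stretch of the path in which the bonds change. How high does the path stand at that place? The calculation gives a barrier that comes to 5.7 kcal/mol in electronic energy above the complex of the two partners at B3LYP-D3(BJ)/def2-SVP in the gas phase. A second level, as a check, yields a barrier that comes to 7.7 kcal/mol in electronic energy above the complex of the two partners at ωB97M-V/def2-TZVP//B3LYP-D3(BJ)/def2-SVP in the gas phase. Is this transition state early or late? Early or late is judged here by the bond orders: on average the three forming and breaking bonds have come 11% of their way at the transition state (early under 40%, late over 60%), which makes it early; the place on the way, in per cent of the stretch, is a second measure.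

What do C8-N5, O2-H5 and N5-H5 look like at that place on the path? The point at 17% of the stretch of the path in which the bonds change has an electronic energy at B3LYP-D3(BJ)/def2-SVP in the gas phase of 5.7 kcal/mol above the complex of the two partners, with 2.18 Å for C8-N5 (bond order 0.28), 2.06 Å for O2-H5 (0.06), 1.03 Å for N5-H5 (0.87). Which of the two new bonds has come further there, C8-N5 or O2-H5? At the transition state, C8-N5 is further along than O2-H5. And N5-H5, the bond that breaks? At the transition state, C8-N5 is further along than N5-H5.

Do the bonds then change together or one after the other? Along the path O2-H5 lags behind C8-N5, and along the path N5-H5 and O2-H5 change together. At which place is each of the three bonds half changed? C8-N5 is half changed at 42% of the stretch of the path in which the bonds change, N5-H5 is half changed at 80% of that stretch, and O2-H5 is half changed at 81% of that stretch.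

And the same three bonds at a place further along? The point at 51% of the stretch of the path in which the bonds change has an electronic energy at B3LYP-D3(BJ)/def2-SVP in the gas phase of 2.2 kcal/mol above the complex of the two partners, with 1.82 Å for C8-N5 (bond order 0.62), 1.81 Å for O2-H5 (0.13), 1.06 Å for N5-H5 (0.78).

The path goes on beyond the point at 51% of that stretch: the energy there is still 29.5 kcal/mol above the minimum at the product end of the path. The step comes out with a -27.3 kcal/mol reaction energy in electronic energy between the minima at the two ends of the path at B3LYP-D3(BJ)/def2-SVP in the gas phase.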